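Look at the reaction as drawn, `CC(=O)/[CH:9]=[N+:7](\C)[CH2-:6].CN(C)[CH:8]=[CH2:5]>>CC(=O)[C@H:9]1[N:7](C)[CH2:6][C@H:8](N(C)C)[CH2:5]1`, and start with what sits on the reacting atoms. As drawn, from left to right, this step is a 1,3-dipolar cycloaddition of an azomethine ylide to an alkene. What does the left-hand molecule carry? In `CC(=O)/[CH:9]=[N+:7](\C)[CH2-:6]`, C9 bears one hydrogen and an acetyl group and is doubly bonded to N7. N7 carries a methyl group and the formal positive charge, and it is singly bonded to C6, a methylene end with the formal negative charge. And the partner? In `CN(C)[CH:8]=[CH2:5]`, C8 bears one hydrogen and a dimethylamino group, C5 is a methylene end, and C5-C8 is the double bond. Which bonds must change? Two bonds form, C9-C5 and C6-C8, and C5-C8 and N7-C9 each drop to a single bond. What do you find in the product, `CC(=O)[C@@H:9]1[CH2:5][C@@H:8](N(C)C)[CH2:6][N:7]1C`? You now have a five-membered ring made of C9, N7, C6, C8 and C5, with no formal charge on any atom. In that ring, C9 bears the acetyl group and C8 the dimethylamino group, each with one hydrogen, C5 and C6 are methylene groups, and N7 bears the methyl group. One level throughout, B3LYP-D3(BJ)/def2-SVP, geometries and harmonic frequencies included; 298.15 K, ideal gases at 1 atm each; in this class two molecules meet at the saddle point; each barrier is taken from the separated molecules. From electronic to Gibbs free energy a barrier adds three changes: zero-point energy, thermal enthalpy, and entropy times minus the temperature. This step shows 7.3 kcal/mol as electronic barrier and 21.0 kcal/mol in free energy, hence a correction of +13.7 kcal/mol. The entropy term alone comes to +13.1 kcal/mol: at the saddle point two molecules move as one unit, and free motion has turned into vibration. Among 170 steps of this class the correction runs from +13.3 kcal/mol to +15.2 kcal/mol in four cases of five, with +14.3 kcal/mol as its median; the step told here lies inside that range. Add 14.3 kcal/mol to a further step's electronic barrier to estimate its barrier in free energy; of the class's counted steps at least four in five lay within the margin, 1.0 kcal/mol. Checked on this step itself: 21.6 kcal/mol from the rule, 21.0 kcal/mol from the calculation, a distance of 0.6 kcal/mol, inside the margin.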